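`COC(=O)[N-:1][N+:9](C)=[CH2:3].FC(F)(F)OC[C:8]#[CH:7]>>COC(=O)[N:1]1[N:9](C)[CH2:3][CH:7]=[C:8]1COC(F)(F)F`

`COC(=O)[N-:1][N+:9](C)=[CH2:3].COC(=O)OC[C:8]#[CH:7]>>COC(=O)OC[C:8]1=[CH:7][CH2:3][N:9](C)[N:1]1C(=O)OC`

One class holds both reactions shown: taken from left to right as drawn, either one is a 1,3-dipolar cycloaddition of an azomethine imine to an alkyne.

The single change between the two structures lies in one group on the alkyne: the trifluoromethoxy member has a trifluoromethoxy group there, the methoxycarbonyloxy member a methoxycarbonyloxy group. On the left-hand side of each reaction stand two separate molecules. One, common to both members, is the azomethine imine: a methylene carbon, C3, is doubly bonded to N9, which bears a methyl group and a positive charge, and N9 is joined to N1, which bears a negative charge and a methoxycarbonyl group. The other molecule is a terminal alkyne, with C7 carrying hydrogen and C8 carrying a methylene carbon. On the right-hand side of each reaction stands one uncharged molecule, built around a five-membered ring with two neighbouring nitrogens. Two bonds are new there: C3-C7 and N1-C8. C3-N9 drops to a single bond, and C7-C8, a triple bond on the left-hand side, is a double bond on the right-hand side. No bond between two atoms is gone altogether. The changed group hangs through its oxygen from the methylene carbon on C8, on both sides of each reaction. That methylene carbon stands between the group and C8, and the group sits on no atom whose bonds change.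

The same structures, optimised at B3LYP-D3(BJ)/def2-SVP, are used for both kinds of energy, and the harmonic frequencies come from that level; lower means more negative or less positive, and a lower member is named only where the two differ by more than 1.0 kcal/mol; what is compared throughout is the reaction energy at B3LYP-D3(BJ)/def2-SVP in the gas phase; for both members the reaction energy is taken between the separate, relaxed molecules of the two sides, right-hand side less left-hand side; the zero-point-corrected energy of a molecule is its electronic energy together with what its harmonic vibrations hold at absolute zero.

Taken in electronic energy, the reaction energy is -71.9 kcal/mol in the trifluoromethoxy member's case and -67.9 kcal/mol in the methoxycarbonyloxy member's: a difference of 4.0 kcal/mol, and the trifluoromethoxy member lies lower.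

The reaction energies in the zero-point-corrected energy are -67.6 kcal/mol (the trifluoromethoxy member) and -63.6 kcal/mol (the methoxycarbonyloxy member): a difference of 4.0 kcal/mol, and the trifluoromethoxy member lies lower.

The difference, the methoxycarbonyloxy member's reaction energy less the trifluoromethoxy member's, is what a formal exchange would cost or give: the methoxycarbonyloxy member's reaction forwards together with the trifluoromethoxy member's backwards.

On going from electronic energy to the zero-point-corrected energy the reaction energy of the trifluoromethoxy member shifts by +4.3 kcal/mol, the one of the methoxycarbonyloxy member by +4.3 kcal/mol; the difference is +4.0 kcal/mol both times: unchanged to the tenth.

For 263 counted pairs from 257 reactions of the class, a reaction energy shifts by 4.4 kcal/mol in the median, a difference by 0.1 kcal/mol (sizes only); eight in ten differences change by 0.3 kcal/mol at most; of 197 pairs with a lower member in electronic energy, that member is still the lower in the zero-point-corrected energy in 194, the other one in none, and the call is too close in 3; this pair is one of the pairs counted for the class.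

Given a further pair from this class, the difference in electronic energy serves as the estimate in the zero-point-corrected energy, to within 0.3 kcal/mol eight times out of ten; the ranking is kept in 194 of 197 ranked pairs; for a single reaction energy the median shift is 4.4 kcal/mol: at least twice a difference's 0.1 kcal/mol; what is measured is the change of the kind of energy, not the error of the harmonic treatment.

The rule holds exactly here: the difference is the same to the tenth at both settings; the ranking is the same both times: the trifluoromethoxy member lies lower in electronic energy and in the zero-point-corrected energy.

How often such an estimate holds was counted on some computed cases of the class; for further cases it may hold less often.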